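Look at the two molecules before anything else. One partner is `O[C:4](O)=[O:9]`: C4 carries two hydroxyl groups and is doubly bonded to O9. The other is `C[C:7](N)=[CH2:6]`: C7 carries a methyl group and an amino group and is doubly bonded to the methylene carbon C6. The product is `C[C@:7]1(N)[O:9][C:4](O)(O)[CH2:6]1`, a ring of four atoms built from C4, C6, C7 and O9. What has to happen? C6-C4 forms and C7-O9 forms. C7-C6 drops to a single bond, and C4-O9 drops to a single bond as well.

What would you say from the drawings alone? A forecaster who saw only the structures reasoned that the amino group on C7 pushes electron density onto C6. It thought that C4 would be the electrophilic carbon, though blunted by its two hydroxyl groups. The forecaster expected C6 to attack C4 as the opening move, with positive charge building on C7 beside the nitrogen and negative charge on O9. It reasoned that O9 would close onto C7 only once that charge separation had developed, in a second stage of the same path. For the height of the climb the forecaster argued that a small ring and a poor electrophile should cost energy, while the amino group should help by steadying the cation at C7. The forecaster pictured the transition state roughly midway, with one new bond partly made and the other still long.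

Now walk the path with me. Two conventions come along. For the bonds, bond orders are Wiberg bond orders in the IAO basis and charges are IAO charges. For the energies, unless something else is named, an energy here is an electronic energy at B3LYP-D3(BJ)/def2-SVP in the gas phase, and a barrier is counted from the complex of the two partners.

Where do the four ring atoms stand at the reactant end? The calculation gives that at 2% of the stretch of the path in which the bonds change the electronic energy at B3LYP-D3(BJ)/def2-SVP in the gas phase is 17.8 kcal/mol above the complex of the two partners, with C6-C4 at 2.35 Å (bond order 0.10), C7-O9 at 2.75 Å (0.01).

Keep your eye on the two new contacts and go to the other end of the stretch. There the calculation gives that at 100% of that stretch the energy is 19.9 kcal/mol, with C6-C4 at 1.52 Å (bond order 0.95), C7-O9 at 1.61 Å (0.75).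

Which of the two contacts moves when? The calculation finds that C6-C4 is half changed at 30% of the stretch of the path in which the bonds change, and that C7-O9 is half changed at 74% of that stretch. On the sequence: the blind forecast that C6-C4 would change before C7-O9 along the path holds: along the path C6-C4 changes before C7-O9.

Does that make two separate episodes? On the shape of the path: the forecast that the path would run in two stages does not hold: the path has a single stage.

Where is the top? The calculation finds that the transition state lies at 51% of the stretch of the path in which the bonds change. There, at the transition state, C7-O9 is less advanced than C6-C4. On its position: the blind forecast that the transition state would be central holds: judged by how far the bond changes have come, the transition state is central.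

How high is it? The calculation gives a 37.5 kcal/mol barrier in electronic energy above the complex of the two partners at B3LYP-D3(BJ)/def2-SVP in the gas phase. On the same geometries it gives a 34.3 kcal/mol barrier in electronic energy above the complex of the two partners at ωB97M-V/def2-TZVP//B3LYP-D3(BJ)/def2-SVP in the gas phase. On the height: the blind forecast of 30.0 kcal/mol for the barrier in electronic energy above the complex of the two partners at B3LYP-D3(BJ)/def2-SVP in the gas phase came out 7.5 kcal/mol too low.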